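Faced with the reaction `[N-:5]=[N+:4]=[O:1].C/[CH:6]=[CH:9]\C=O>>C[C@H:6]1[O:1][N:4]=[N:5][C@H:9]1C=O`, the forecaster judged that the linear chain of oxygen and two nitrogens would be the poor reactant of the pair. The step drawn here, read from left to right, is a 1,3-dipolar cycloaddition of nitrous oxide to an alkene. Partner A is `[N-:5]=[N+:4]=[O:1]`, which bears O1, N4 and N5, and partner B is `C/[CH:6]=[CH:9]\C=O`, which bears C6 and C9. As drawn, partner A is an open chain of three atoms, O1 bound to N4 and N4 bound to N5, and partner B carries the methyl group on C6 and the aldehyde group on C9. Two bonds form, O1-C6 and N5-C9, and the product is a five-membered ring holding C6, O1, N4, N5 and C9. C6-C9 and O1-N4 each drop to a single bond.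

The forecaster reasoned that partner A was very stable and would have to pay for bending away from linearity before bond making repaid it. It expected that price to show in the barrier above the weakly bound complex. The forecaster argued that N5 was the more nucleophilic end of the chain, probably mistakenly, since in nitrous oxide that end is usually taken to be the oxygen. It reasoned that the more electronegative and less polarizable O1 would form its bond late. The forecaster assumed that the methyl group on C6 would slightly impede the approach of O1. The forecaster concluded that O1-C6 should be clearly longer than N5-C9 at the transition state. It expected the transition state itself to be central.

The optimised structure has O1-C6 at 1.98 Å at the transition state. The forecast of 2.40 Å for O1-C6 is 0.42 Å longer than the calculated value. On the nitrogen side the calculation finds N5-C9 at 2.05 Å. The forecast of 2.15 Å for N5-C9 is 0.10 Å longer than the calculated value and counts as a hit. The forecast that O1-C6 would be clearly longer than N5-C9 does not hold: O1-C6 is the shorter of the two. The finished ring carries O1-C6 at 1.45 Å at the product end of the path and N5-C9 at 1.48 Å.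

How far have the bonds come at that point? The charges are IAO charges and the bond orders are of Wiberg's kind, in the IAO basis, at B3LYP-D3(BJ)/def2-SVP. On this scale, the bond order of O1-C6 at the transition state, 0.39, and that of N5-C9, 0.42, are about the same. The bonds inherited from the two partners stand as O1-N4 with a bond order of 1.36 at the transition state, C6-C9 with a bond order of 1.37 and N5-N4 with a bond order of 2.11. On average the two forming bonds stand at 43% of their change in bond order. The blind forecast that the transition state would be central holds: the transition state is central. The path has a single stage, and along the path N5-C9 and O1-C6 change together.

The frontier orbitals come next, with the HOMO of partner A at -9.4 eV at B3LYP-D3(BJ)/def2-SVP and the LUMO of partner A at -0.5 eV at B3LYP-D3(BJ)/def2-SVP. Beside them stand the HOMO of partner B at -6.9 eV at B3LYP-D3(BJ)/def2-SVP and the LUMO of partner B at -1.9 eV at B3LYP-D3(BJ)/def2-SVP. The gap from the HOMO of partner B to the LUMO of partner A at B3LYP-D3(BJ)/def2-SVP, 6.4 eV, is smaller than the gap from the HOMO of partner A to the LUMO of partner B at B3LYP-D3(BJ)/def2-SVP, 7.5 eV. Partner B has given up 0.13 e of charge at the transition state, and partner A has taken up 0.13 e of charge at the transition state.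

What remains is the energy. Unless something else is named, an energy here is an electronic energy at ωB97M-V/def2-TZVP on geometries from B3LYP-D3(BJ)/def2-SVP in the gas phase and a barrier is counted from the complex of the two partners. The cost of reshaping each partner now has a number. The electronic distortion energy of partner A at B3LYP-D3(BJ)/def2-SVP in the gas phase, 35.6 kcal/mol, is larger than that of partner B, 9.2 kcal/mol. The 35.6 kcal/mol of electronic energy to distort partner A, the 9.2 kcal/mol of electronic energy to distort partner B and the electronic interaction energy of -21.0 kcal/mol between them add up to the barrier of 23.8 kcal/mol in electronic energy above the separated molecules at B3LYP-D3(BJ)/def2-SVP in the gas phase. The same saddle point, seen from the other starting point, comes with a 27.6 kcal/mol barrier at B3LYP-D3(BJ)/def2-SVP in the gas phase, in electronic energy, above the complex of the two partners. One caution: in a basis of this size each partner borrows the other's basis functions once the two are close, which lowers the complex and the transition state by a few kcal/mol against the separated molecules (basis-set superposition). As for the surrounding medium, going from the gas phase to the SMD (solvation model based on density) continuum model of acetonitrile at B3LYP-D3(BJ)/def2-SVP, in electronic energy, moves the barrier, counted from the separated molecules, by 0.9 kcal/mol: the two values count as about the same. Going from the gas phase to the SMD (solvation model based on density) continuum model of toluene at B3LYP-D3(BJ)/def2-SVP, in electronic energy, moves the barrier, counted from the separated molecules, by 0.4 kcal/mol: the two values count as about the same. The step as a whole comes with a -6.1 kcal/mol reaction energy at ωB97M-V/def2-TZVP//B3LYP-D3(BJ)/def2-SVP in the gas phase, in electronic energy, between the minima at the two ends of the path. The height of the saddle point in the text's own convention is the last question. The calculation arrives at a 30.5 kcal/mol barrier at ωB97M-V/def2-TZVP//B3LYP-D3(BJ)/def2-SVP in the gas phase, in electronic energy, above the complex of the two partners. The blind forecast of 26.0 kcal/mol for the barrier in electronic energy above the complex of the two partners at ωB97M-V/def2-TZVP//B3LYP-D3(BJ)/def2-SVP in the gas phase lies 4.5 kcal/mol under the calculated value.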